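Two molecules meet here, and the drawings already say much about what each brings. In `c1ccc([N+:8](=[CH2:3])[O-:7])cc1`, N8 carries a formal positive charge and three groups: a phenyl ring, the oxygen O7 with its formal negative charge, and an unsubstituted methylene end, C3, joined to N8 by a double bond. Its partner is `Fc1c(F)c(F)c([C:9]#[CH:1])c(F)c1F`, a terminal alkyne. One carbon of the triple bond, C1, carries a hydrogen; the other, C9, carries a phenyl ring with five fluorine atoms on it. The reactive ends of the first molecule are C3 and O7, with N8 between them, and each can bond to either alkyne carbon.

That gives a fork with two branches. In one, the substituted carbon bonds to carbon: `c1ccc([N+:8](=[CH2:3])[O-:7])cc1.Fc1c(F)c(F)c([C:9]#[CH:1])c(F)c1F>>Fc1c(F)c(F)c([C:9]2=[CH:1][O:7][N:8](c3ccccc3)[CH2:3]2)c(F)c1F`. Here C3-C9 and O7-C1 form, and the fluorinated ring ends up on the ring carbon attached to the methylene. In the other, the substituted carbon bonds to oxygen: `c1ccc([N+:8](=[CH2:3])[O-:7])cc1.Fc1c(F)c(F)c([C:9]#[CH:1])c(F)c1F>>Fc1c(F)c(F)c([C:9]2=[CH:1][CH2:3][N:8](c3ccccc3)[O:7]2)c(F)c1F`. Here C3-C1 and O7-C9 form, and the fluorinated ring ends up on the ring carbon attached to oxygen. Each product has a five-membered ring of one oxygen, one nitrogen and three carbons. On both branches two bonds form, C3-N8 drops to a single bond, and the triple bond of the alkyne becomes a double bond. The phenyl ring stays on nitrogen throughout. The branches differ only in which alkyne carbon meets which end.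

Three questions are open. How far has each new bond come at its transition state? How high is each barrier? What separates the two transition states?

On both branches the reacting atoms form a ring of five atoms at the transition state. For the progress of the bonds, bond orders are Wiberg bond orders in the IAO basis, at B3LYP-D3(BJ)/def2-SVP. Take the substituted carbon at carbon path. Its optimised saddle point has lengths of 2.33 Å for C3-C9 and 2.05 Å for O7-C1 at the transition state of the substituted carbon at carbon path. How far have these two bonds come? C3-C9 stands at 27% of its change in bond order, and O7-C1 stands at 31% of its change in bond order.

The other orientation pairs the atoms differently, and its saddle point has lengths of 2.11 Å for C3-C1 and 2.38 Å for O7-C9 at the transition state of the substituted carbon at oxygen path. The same question applies to this pair. C3-C1 stands at 37% of its change in bond order, and O7-C9 stands at 18% of its change in bond order.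

Energies come next, and both branches start from the same two molecules. For all that now enters, the level is ωB97M-V/def2-TZVP//B3LYP-D3(BJ)/def2-SVP in the gas phase, the energies are given in electronic energy and a barrier is counted from the separated molecules, unless something else is named. How high are the two barriers? In the calculation, the barrier in electronic energy above the separated molecules at ωB97M-V/def2-TZVP//B3LYP-D3(BJ)/def2-SVP in the gas phase on the substituted carbon at carbon path, 8.6 kcal/mol, and that on the substituted carbon at oxygen path, 7.8 kcal/mol, are about the same. Set side by side, the barrier in electronic energy above the separated molecules at ωB97M-V/def2-TZVP//B3LYP-D3(BJ)/def2-SVP in the gas phase of the substituted carbon at oxygen path and that of the substituted carbon at carbon path lie 0.8 kcal/mol apart, which counts as about the same. On the choice between the branches, the substituted carbon at oxygen path and the substituted carbon at carbon path lie too close to name a winner.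

What separates the two saddle points? One question concerns the balance between the new bonds within each structure. Here, at the transition state of the substituted carbon at carbon path, O7-C1 and C3-C9 are about equally far along. In the other orientation, at the transition state of the substituted carbon at oxygen path, O7-C9 is less advanced than C3-C1. A further question is the place of each saddle point along its own path, and the transition state is early in both paths.

The two products hold the same atoms, arranged differently around the ring. For these two rings, the reaction energy in electronic energy between the separate, relaxed molecules of the two sides at ωB97M-V/def2-TZVP//B3LYP-D3(BJ)/def2-SVP in the gas phase on the substituted carbon at carbon path, -55.0 kcal/mol, is lower than that on the substituted carbon at oxygen path, -53.4 kcal/mol.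

The same transition states can also be read at the level of the geometries themselves, where the barrier in electronic energy above the separated molecules at B3LYP-D3(BJ)/def2-SVP in the gas phase on the substituted carbon at oxygen path, 1.0 kcal/mol, is lower than that on the substituted carbon at carbon path, 3.6 kcal/mol.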